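Read off the drawing, `c1ccc(-[c:9]2[cH:4][cH:2]o[cH:6]2)cc1.FC(F)[CH:3]=[O:5]>>FC(F)[C@@H:3]1[C@@H:6]2O[C@@H:2]([CH:4]=[C:9]2c2ccccc2)[O:5]1` puts a phenyl group on C9, next to the reacting carbon C6, and a difluoromethyl group on the aldehyde carbon C3. The ring oxygen joins C2 and C6.

The step drawn here, read from left to right, is a hetero-Diels-Alder reaction of a diene with a heterodienophile.

Which bonds change? Two bonds form, C6-C3 and C2-O5. C3-O5 drops to a single bond, C6-C9 and C4-C2 drop to single bonds, and C9-C4 rises to a double bond. The reacting atoms form a ring of six atoms at the transition state, on the exo path.

What should the step cost? The forecaster reasoned that furan should be a reluctant diene because its ring stabilization must be surrendered at the transition state. The forecaster thought that the difluoromethyl group should make C3 more electrophilic and so help. The phenyl group was thought to have no strong effect on the barrier.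

What should the step release? The forecaster argued that turning a carbonyl group into an ether linkage should pay less than turning an alkene into an alkane. The forecaster concluded that the step should end on the exothermic side.

How high is the barrier? The setting, unless another is named: electronic energy, ωB97M-V/def2-TZVP//B3LYP-D3(BJ)/def2-SVP, the gas phase, with a barrier measured from the separated molecules. The calculation finds a barrier that comes to 14.9 kcal/mol in electronic energy above the separated molecules at ωB97M-V/def2-TZVP//B3LYP-D3(BJ)/def2-SVP in the gas phase. The blind forecast of 27.0 kcal/mol for the barrier in electronic energy above the separated molecules at ωB97M-V/def2-TZVP//B3LYP-D3(BJ)/def2-SVP in the gas phase lies 12.1 kcal/mol over the calculated value.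

From where is it counted? The two partners also form a complex, and that minimum is a second starting point, with a barrier that comes to 20.3 kcal/mol in electronic energy above the complex of the two partners at ωB97M-V/def2-TZVP//B3LYP-D3(BJ)/def2-SVP in the gas phase. The distance between the two zeros can be stated at the level of the geometries. Counted from the complex of the two partners the barrier in electronic energy at B3LYP-D3(BJ)/def2-SVP in the gas phase is 8.3 kcal/mol higher than counted from the separated molecules. The depth of the complex is no sharp number here: in a double-zeta basis close partners borrow each other's basis functions, and that lowers both the complex and the transition state by a few kcal/mol against the separated molecules.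

What do other levels give on the same structures? Keeping the structures of the saddle point and of the minima on both sides as B3LYP-D3(BJ)/def2-SVP gave them, the barrier in electronic energy above the separated molecules in the gas phase is 11.9 kcal/mol at B3LYP-D3(BJ)/def2-SVP, 15.9 kcal/mol at B3LYP-D3(BJ)/def2-TZVP, 12.0 kcal/mol at M06-2X/6-31G(d), 15.2 kcal/mol at ωB97X-D/6-311+G(d,p) and 14.9 kcal/mol at ωB97M-V/def2-TZVP. Each can be set against the level of the geometries. Going from B3LYP-D3(BJ)/def2-SVP to B3LYP-D3(BJ)/def2-TZVP//B3LYP-D3(BJ)/def2-SVP, in electronic energy in the gas phase, raises the barrier, counted from the separated molecules, by 4.0 kcal/mol. In the same way, going from B3LYP-D3(BJ)/def2-SVP to ωB97X-D/6-311+G(d,p)//B3LYP-D3(BJ)/def2-SVP, in electronic energy in the gas phase, raises the barrier, counted from the separated molecules, by 3.3 kcal/mol. For the remaining level, going from B3LYP-D3(BJ)/def2-SVP to M06-2X/6-31G(d)//B3LYP-D3(BJ)/def2-SVP, in electronic energy in the gas phase, moves the barrier, counted from the separated molecules, by 0.1 kcal/mol: the two values count as about the same.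

What does a surrounding medium do? For acetonitrile, going from the gas phase to a conductor-like polarizable continuum model of acetonitrile at B3LYP-D3(BJ)/def2-SVP, in electronic energy, lowers the barrier, counted from the separated molecules, by 1.2 kcal/mol. With the second model, going from the gas phase to the SMD (solvation model based on density) continuum model of acetonitrile at B3LYP-D3(BJ)/def2-SVP, in electronic energy, lowers the barrier, counted from the separated molecules, by 1.5 kcal/mol. For toluene, going from the gas phase to a conductor-like polarizable continuum model of toluene at B3LYP-D3(BJ)/def2-SVP, in electronic energy, moves the barrier, counted from the separated molecules, by 0.6 kcal/mol: the two values count as about the same. With the second model, going from the gas phase to the SMD (solvation model based on density) continuum model of toluene at B3LYP-D3(BJ)/def2-SVP, in electronic energy, moves the barrier, counted from the separated molecules, by 0.7 kcal/mol: the two values count as about the same.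

Where does the step lead? The step has a -7.6 kcal/mol reaction energy in electronic energy between the separate, relaxed molecules of the two sides at ωB97M-V/def2-TZVP//B3LYP-D3(BJ)/def2-SVP in the gas phase. The blind forecast of -3.0 kcal/mol for the reaction energy in electronic energy between the separate, relaxed molecules of the two sides at ωB97M-V/def2-TZVP//B3LYP-D3(BJ)/def2-SVP in the gas phase lies 4.6 kcal/mol over the calculated value. The path has a -2.2 kcal/mol reaction energy in electronic energy between the minima at the two ends of the path at ωB97M-V/def2-TZVP//B3LYP-D3(BJ)/def2-SVP in the gas phase. The same minima show a 3.8 kcal/mol reaction energy in electronic energy between the minima at the two ends of the path at B3LYP-D3(BJ)/def2-SVP in the gas phase.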